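The question is which bonds change in the step `O[C@@H]1C[C@@H]1[CH2:8][OH:9]>>[H][H].O[C@@H]1C[C@@H]1[CH:8]=[O:9]`, and where the calculated barrier of this step stands among its like. The reactant `[OH:9][CH2:8][C@H]1C[C@H]1O` is a cyclopropane with substituents on two neighbouring ring carbons: a hydroxyl group on one, and on the other a hydroxymethyl group, whose carbon is C8 and whose oxygen is O9. The third ring atom is a methylene carbon. The products are dihydrogen, `[H][H]`, and the aldehyde `[O:9]=[CH:8][C@H]1C[C@H]1O`. What changes in this step is this: a hydrogen-hydrogen bond forms, a carbon-hydrogen bond breaks, a hydrogen-oxygen bond breaks and a carbon-oxygen single bond becomes a double bond; the class of this step holds steps that start from one molecule, taken from two public data sets and computed anew, that share one pattern of such changes with it. Of a structure only the changing bonds, and which of them have an atom in common, decide on membership; 9 non-hydrogen atoms is the largest member's size. C8 bears two hydrogens, one of them H8, together with O9 and its bond to the ring. O9 bears H9. The two hydrogens that meet therefore start on neighbouring atoms, H8 on carbon and H9 on oxygen. C8-H8 breaks, O9-H9 breaks, the new bond H9-H8 forms, and O9-C8 rises to a double bond, all in the same step. At the saddle point C8, O9, H9 and H8 form a ring of four atoms. In the aldehyde, C8 bears a single hydrogen and the doubly bonded O9, which now carries no hydrogen. Electronic energies in the gas phase, barriers from the minimum at the reactant end of the path; both levels on geometries from B3LYP-D3(BJ)/def2-SVP. Between B3LYP/def2-SVP and B3LYP-D3(BJ)/def2-SVP this step's barrier moves by -0.4 kcal/mol: from 93.6 kcal/mol to 93.2 kcal/mol. Over 106 steps of the class, computed alike, that change has a median of -0.5 kcal/mol; its middle eight tenths run from -1.0 kcal/mol to -0.3 kcal/mol: this step lies inside that span. In the median the class hardly moves, by -0.5 kcal/mol: what matters is the allowance; for a next step computed alike expect the barrier at B3LYP-D3(BJ)/def2-SVP within 0.5 kcal/mol of its barrier at B3LYP/def2-SVP plus the class's median: in the class itself that held for eight of ten or more of the steps. With nothing added this step's barriers at B3LYP/def2-SVP and at B3LYP-D3(BJ)/def2-SVP lie 0.4 kcal/mol apart; the sum with the median, 93.1 kcal/mol, is 0.1 kcal/mol off, within the allowance. The 106 steps counted include this step.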